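`CC[C:2](=[CH2:3])[CH2:4][O:6][C:1](OC)=[CH2:7]>>CC[C:2]([CH2:3][CH2:7][C:1](OC)=[O:6])=[CH2:4]`

`CO[C:1]([O:6][CH2:4][C:2](Cl)=[CH2:3])=[CH2:7]>>CO[C:1](=[O:6])[CH2:7][CH2:3][C:2](Cl)=[CH2:4]`

The pair shown is made of two reactions of a single class: from left to right as drawn, a Claisen-type [3,3]-sigmatropic rearrangement of an allyl vinyl or allyl aryl ether, sulfide or amine each time.

Both reactions share one frame and one set of labels, and in each a methoxy group stands on C1. The left-hand side of the ethyl member and of the chloro member is an ether. O6 links C1 to C4. C1 carries a double bond to the methylene end C7, and C4 is a methylene carbon joined to C2, which carries a double bond to the methylene end C3. The right-hand side is an open-chain methyl ester, with C1 as its carbonyl carbon. C7 and C3 link C1 to C2, and C4 is now the methylene end on C2.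

From left to right, C7-C3 is a new bond and O6-C4 is lost. C1-O6 and C4-C2 each rise to a double bond; C7-C1 and C2-C3 each drop to a single bond.

One group differs: the ethyl member has an ethyl group on C2, and the chloro member has a chlorine atom there. On both sides the group stands on C2, next to C3, an end of the new bond, and next to C4, an end of the lost bond. C2 itself is an end of neither.

Either member's reaction energy is a difference between the reactant and the product, each at its lowest located minimum: right-hand side less left-hand side; the four reaction energies are electronic energies, computed for the gas phase; reactants and products keep the structures optimised at B3LYP-D3(BJ)/def2-SVP, at whichever level their energy is computed; a difference of 1.0 kcal/mol or less is too close to call; above that, the lower reaction energy is the more negative or less positive one.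

At B3LYP-D3(BJ)/def2-SVP, -35.5 kcal/mol is computed as the reaction energy of the ethyl member, -37.0 kcal/mol as that of the chloro member: the chloro member is lower in reaction energy by 1.5 kcal/mol.

The ethyl member has a reaction energy of -36.9 kcal/mol at ωB97M-V/def2-TZVP, the chloro member one of -37.6 kcal/mol: a difference of 0.7 kcal/mol, too close to call.

The chloro member's reaction energy less the ethyl member's equals the energy of an exchange on paper, in which the chloro member's reaction runs forwards and the ethyl member's backwards.

As the level changes, the ethyl member's reaction energy shifts by -1.4 kcal/mol, the chloro member's by -0.6 kcal/mol; that takes the difference from -1.5 kcal/mol to -0.7 kcal/mol: a change of 0.8 kcal/mol.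

For 1,459 pairs from 1,490 reactions of the class, the median sizes are 1.1 kcal/mol for the shift of a reaction energy and 0.7 kcal/mol for the change of a difference; in eight pairs out of ten the change stays at 1.5 kcal/mol or less; of 1,071 pairs with a lower member at B3LYP-D3(BJ)/def2-SVP, that member is still the lower at ωB97M-V/def2-TZVP in 929, the other one in 1, and the call is too close in 141; this pair is part of that count.

On a further pair from this class, take the difference at ωB97M-V/def2-TZVP to be its value at B3LYP-D3(BJ)/def2-SVP: within 1.5 kcal/mol of that value eight times out of ten; in 929 of the 1,071 ranked pairs the lower member stays the same; for a single reaction energy the median shift is 1.1 kcal/mol, above the difference's 0.7 kcal/mol yet under two times that; the 1.5 kcal/mol reflects how the differences scatter, not how accurate either level is.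

Held against that rule, this pair's difference changes by 0.8 kcal/mol, within the rule's 1.5 kcal/mol; the chloro member lies lower at B3LYP-D3(BJ)/def2-SVP, while at ωB97M-V/def2-TZVP no lower member can be named.

How often such an estimate holds was counted on some computed cases of the class; for further cases it may hold less often.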